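Which bonds have to be made and broken in `CC(C)(C)[C@H]1C[C@H:7]2[N:3]=[N:5][C@:1]1(C)[N:9]=[N:6]2>>CC(C)(C)[C@H]1C[CH:7]=[N:3][N:5]=[C:1]1C.[N:6]#[N:9]`, and how does the barrier of this step differ between two kinds of calculation?

The step drawn here, read from left to right, is a retro-Diels-Alder loss of dinitrogen from the bicyclic adduct of an azine and an alkene.

The two bonds to break are C1-N9 and N6-C7. The drawing joins no two atoms that were apart in the reactant. The reactant is a bicycle with bridgeheads C1 and C7, linked by three bridges of two atoms each, which gives three six-membered rings. One bridge is N3 and N5, joined by a double bond, with N3 on C7 and N5 on C1. The second is N6 and N9, also joined by a double bond, with N6 on C7 and N9 on C1. The third is a methylene on C7 and a ring carbon on C1 that carries a tert-butyl group. C1 bears a methyl group and C7 one hydrogen. N9 and N6 leave as dinitrogen, in which N9-N6 rises to a triple bond. In the remaining six-membered ring, C1-N5 and C7-N3 rise to double bonds and N3-N5 drops to a single bond.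

Barriers from the reactant at its lowest located minimum, in electronic energy, in the gas phase, on geometries optimised at B3LYP-D3(BJ)/def2-SVP. 11.0 kcal/mol at M06-2X/def2-TZVP, 12.1 kcal/mol at ωB97M-V/def2-TZVP: this step's barrier moves by +1.1 kcal/mol between the two. The 376 steps of its class computed alike show +1.3 kcal/mol in the median for that change, eight of ten between +1.2 kcal/mol and +1.5 kcal/mol: this step lies under the lower end of that span. For a next step computed alike expect the barrier at ωB97M-V/def2-TZVP within 0.2 kcal/mol of its barrier at M06-2X/def2-TZVP plus the class's median: it held in eight of ten or more of these steps. Left as it stands, this step's 11.0 kcal/mol at M06-2X/def2-TZVP lies 1.1 kcal/mol from its barrier at ωB97M-V/def2-TZVP; the sum with the median, 12.3 kcal/mol, is 0.2 kcal/mol off, within the allowance; the allowance is the longer of the span's two sides from the median, so a step beyond the end nearer the median can still lie within the allowance. This step is one of the 376 steps counted.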